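Start with the groups at the reacting atoms, as drawn: `CC(=O)/[CH:9]=[N+:3](\C)[CH2-:6].CC(=O)N[CH:4]=[CH2:5]>>CC(=O)N[C@@H:4]1[CH2:6][N:3](C)[C@@H:9](C(C)=O)[CH2:5]1`. As drawn, from left to right, this step is a 1,3-dipolar cycloaddition of an azomethine ylide to an alkene. The dipole `CC(=O)/[CH:9]=[N+:3](\C)[CH2-:6]` has three atoms in its reacting chain: C9, N3 and C6. C9 bears one hydrogen and an acetyl group and is double-bonded to N3. N3 carries a methyl group and the formal positive charge. C6 is a methylene end with the formal negative charge. The alkene `CC(=O)N[CH:4]=[CH2:5]` has C4 and C5 as its two doubly bonded carbons. C4 bears one hydrogen and the acetamido group, attached through its nitrogen, and C5 is a bare methylene end. Two bonds form, C9-C5 and C6-C4, and C5-C4 and C9-N3 each drop to a single bond. The transition state taken here is exo, with acetamido as the reference group, and has the carbonyl of the acetyl group on C9 s-cis to the C9-N3 double bond. The product `CC(=O)N[C@@H:4]1[CH2:6][N:3](C)[C@@H:9](C(C)=O)[CH2:5]1` holds a new five-membered ring, running N3, C6, C4, C5, C9. In it C4 and C9 are ring carbons with one hydrogen each, beside the acetamido and acetyl groups, C5 and C6 are ring methylenes, and N3 is a neutral ring nitrogen bearing its methyl group.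

One level throughout, B3LYP-D3(BJ)/def2-SVP, gas phase, geometries and harmonic frequencies included; in this class two molecules meet at the saddle point; each barrier is taken from the separated molecules. A barrier with zero-point energy is the electronic barrier plus the change in the energy that vibrations retain at absolute zero. On this step a correction of +1.3 kcal/mol links the electronic barrier, 2.3 kcal/mol, to the barrier with zero-point energy, 3.6 kcal/mol. The median of the corrections over 170 counted steps of this class is +1.5 kcal/mol; between +1.1 kcal/mol and +1.9 kcal/mol lie four of five; the step told here lies inside that range. Adding 1.5 kcal/mol to the electronic barrier of each of these steps gave the one with zero-point energy to within 0.4 kcal/mol in at least four cases in five: the margin to keep. Here: 3.8 kcal/mol by the sum, 3.6 kcal/mol by the calculation: 0.2 kcal/mol apart, inside the margin.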